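A: Start from the drawn reactant, `[H]/[N:1]=[C:8](C)\[C:2](O)=[NH+:5]/[CH2-:9]`. C8 carries a methyl group and a double bond to N1, an imine nitrogen with one hydrogen. C2 next to it carries a hydroxyl group and a double bond to N5, which bears a hydrogen and the formal positive charge. The methylene C9 on N5 holds the formal negative charge.

B: And the chain runs N1, C8, C2, N5, C9. What joins its two ends?

A: C9-N1 forms, the only new bond. The product `C[C:8]1=[C:2](O)[NH:5][CH2:9][NH:1]1` is a ring of five atoms as drawn. In it N1-C8 and C2-N5 drop to single bonds and C2-C8 rises to a double bond. Both formal charges are gone, and each nitrogen carries one hydrogen.

B: Nothing breaks, then. What does the saddle point look like?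

A: There the reacting atoms form a ring of five atoms. That geometry and the minima on both sides of it were optimised at B3LYP-D3(BJ)/def2-SVP; every other level is a single point on those structures.

B: Then my questions are these. How high is the barrier at the geometry's own level? How much does the number move when the level is changed on the same structures? And what happens to the reaction energy?

A: The convention comes ahead of any number: energies are given in electronic energy at B3LYP-D3(BJ)/def2-SVP in the gas phase, unless something else is named, and a barrier is counted from the minimum at the reactant end of the path. For the ring closure the calculation finds a barrier of 16.7 kcal/mol in electronic energy above the minimum at the reactant end of the path at B3LYP-D3(BJ)/def2-SVP in the gas phase.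

B: Take the other levels by name, one after another.

A: The second level yields a barrier of 17.1 kcal/mol in electronic energy above the minimum at the reactant end of the path at B3LYP/def2-SVP//B3LYP-D3(BJ)/def2-SVP in the gas phase. Next comes a barrier of 16.5 kcal/mol in electronic energy above the minimum at the reactant end of the path at M06-2X/def2-TZVP//B3LYP-D3(BJ)/def2-SVP in the gas phase. The fourth level returns a barrier of 14.7 kcal/mol in electronic energy above the minimum at the reactant end of the path at ωB97M-V/def2-TZVP//B3LYP-D3(BJ)/def2-SVP in the gas phase.

B: Now the two ends of the path.

A: The geometry's own level has a reaction energy in electronic energy between the minima at the two ends of the path at B3LYP-D3(BJ)/def2-SVP in the gas phase that comes to -26.4 kcal/mol. The second level has a reaction energy in electronic energy between the minima at the two ends of the path at B3LYP/def2-SVP//B3LYP-D3(BJ)/def2-SVP in the gas phase that comes to -26.5 kcal/mol. The third level comes with a reaction energy in electronic energy between the minima at the two ends of the path at M06-2X/def2-TZVP//B3LYP-D3(BJ)/def2-SVP in the gas phase that comes to -33.4 kcal/mol. For the fourth there is a reaction energy in electronic energy between the minima at the two ends of the path at ωB97M-V/def2-TZVP//B3LYP-D3(BJ)/def2-SVP in the gas phase that comes to -35.5 kcal/mol.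

B: Back to the barrier. How does each level stand against the geometry's own, in the same order?

A: Going from B3LYP-D3(BJ)/def2-SVP to B3LYP/def2-SVP//B3LYP-D3(BJ)/def2-SVP, in electronic energy in the gas phase, moves the barrier, counted from the minimum at the reactant end of the path, by 0.5 kcal/mol, which counts as about the same. Going from B3LYP-D3(BJ)/def2-SVP to M06-2X/def2-TZVP//B3LYP-D3(BJ)/def2-SVP, in electronic energy in the gas phase, moves the barrier, counted from the minimum at the reactant end of the path, by 0.2 kcal/mol, which counts as about the same.

B: And the remaining one?

A: Going from B3LYP-D3(BJ)/def2-SVP to ωB97M-V/def2-TZVP//B3LYP-D3(BJ)/def2-SVP, in electronic energy in the gas phase, lowers the barrier, counted from the minimum at the reactant end of the path, by 1.9 kcal/mol.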